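`[CH:9]#[N+:6][CH2-:3].COC(OC)[C:1]#[CH:4]>>COC(OC)[C:1]1=[CH:4][CH:9]=[N:6][CH2:3]1`

`[CH:9]#[N+:6][CH2-:3].Brc1ccc([C:1]#[CH:4])cc1>>Brc1ccc([C:1]2=[CH:4][CH:9]=[N:6][CH2:3]2)cc1`

The two reactions drawn here belong to one class: read from left to right, each is a 1,3-dipolar cycloaddition of a nitrile ylide to an alkyne.

Same in both: the dimethoxymethyl member and the 4-bromophenyl member start from one nitrile ylide, a three-atom chain with C9 carrying one hydrogen, N6 in the middle with a formal positive charge, and C3, the methylene end, with a formal negative charge. Same again on the other partner: a terminal alkyne, with C4 carrying its hydrogen and C1 carrying the substituent. Two bonds form in each reaction: C9-C4 and C3-C1. Nothing breaks as drawn. C4-C1 and C9-N6 each drop to a double bond. Changed from one member to the other: one group, sitting directly on C1, an atom that gains a bond. In the dimethoxymethyl member that group is a carbon with one hydrogen and two methoxy groups, joined to C1 through that carbon. In the 4-bromophenyl member it is a benzene ring joined to C1, with bromine at the para position. Each product is a neutral five-membered ring holding one nitrogen and two double bonds, one carbon-carbon and one carbon-nitrogen, with the changed group still attached to a ring carbon.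

Gaps of 1.0 kcal/mol or less are left uncalled; the two barriers have one kind of zero: the separated molecules; the numbers compared are electronic energies at B3LYP-D3(BJ)/def2-SVP; the energies in both media rest on the geometries optimised in the gas phase.

The barriers in the gas phase are 3.5 kcal/mol for the dimethoxymethyl member and 5.6 kcal/mol for the 4-bromophenyl member; the gap is 2.1 kcal/mol, and the lower barrier is the dimethoxymethyl member's.

The dimethoxymethyl member comes to a barrier of 5.1 kcal/mol in a conductor-like polarizable continuum model of toluene, the 4-bromophenyl member to one of 6.7 kcal/mol: the dimethoxymethyl member has the lower one, by 1.6 kcal/mol.

With the change of medium the dimethoxymethyl member's barrier moves by +1.6 kcal/mol and the 4-bromophenyl member's by +1.1 kcal/mol: the gap (the 4-bromophenyl member's barrier less the dimethoxymethyl member's) goes from +2.1 kcal/mol to +1.6 kcal/mol and so moves by 0.5 kcal/mol.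

Among 136 counted pairs that 153 reactions of the class form, the sizes of the moves have these medians: 1.0 kcal/mol for a barrier, 0.3 kcal/mol for a gap; for eight of ten gaps the move is 0.5 kcal/mol or less; 99 of the pairs have a gap that is called in the gas phase: in the conductor-like model of toluene the order is kept in 94 of these, turned round in none and too close to call in 5; this pair is one of those counted.

With a further pair of the class in view, the gap in the gas phase carries over to the conductor-like model of toluene as it is, within 0.5 kcal/mol in eight cases of ten; a barrier by itself moves by 1.0 kcal/mol in the median, at least twice as far as a gap (0.3 kcal/mol); the 0.5 kcal/mol comes from the spread of the gaps' moves and holds nothing of the error of the continuum model.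

Worked on this pair: a move of 0.5 kcal/mol, within the 0.5 kcal/mol that eight of ten keep; the pair's order holds: the dimethoxymethyl member has the lower barrier in the gas phase and in the conductor-like model of toluene.

How often such an estimate holds was counted on some computed cases of the class; for further cases it may hold less often.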